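`COc1ccc([C@:9]2(C)[CH2:4][CH:2]=[N:3]2)cc1`

C4-C9 has to break in `COc1ccc([C@:9]2(C)[CH2:4][CH:2]=[N:3]2)cc1>>COc1ccc(/[C:9](C)=[N:3]\[CH:2]=[CH2:4])cc1`. C4-C2 rises to a double bond, N3-C9 rises to a double bond, and C2-N3 drops to a single bond. As drawn, from left to right, this step is a four-electron ring opening of a 1-azetine. The drawn reactant holds a four-membered ring. C9 is the quaternary carbon of that ring: it is bonded to C4 and N3 and carries a methyl group and an aryl ring with a methoxy group para to it. C4 is a methylene carbon, and C2 carries one hydrogen. In the product, C9 keeps both groups and is double-bonded to N3, and N3 carries a vinyl group made of C2 and C4.

For the bookkeeping, by bond order is meant the Wiberg bond order in the IAO basis, by charge the IAO charge, at B3LYP-D3(BJ)/def2-SVP.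

Things to pin down. How long is C4-C9 at the transition state, and how far has it gone? Where do the three bonds that only shift in order stand at that point? Does charge move at the two ends of the breaking bond? Where on the path does the transition state lie, how high is it, and where does the step end?

Start with the breaking bond. The path opens with C4-C9 measuring 1.57 Å at the reactant end of the path and reaches C4-C9 measuring 2.18 Å at the transition state. C4-C9 has made 50% of its change in bond order, with a C4-C9 bond order of 0.50. The remaining three bonds stand at a C4-C2 bond order of 1.32, an N3-C9 bond order of 1.26 and a C2-N3 bond order of 1.62.

Now the two ends of the breaking bond. The calculation finds a charge of -0.29 e on C4 at the reactant end of the path and then a charge of -0.38 e on C4 at the transition state. The other end shows a charge of 0.16 e on C9 at the reactant end of the path and then a charge of 0.21 e on C9 at the transition state.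

As for where this structure lies, the saddle point is central, and the path runs in one stage.

On to the energies: unless something else is named, an energy here is an electronic energy at ωB97M-V/def2-TZVP on geometries from B3LYP-D3(BJ)/def2-SVP in the gas phase, and a barrier is counted from the reactant at its lowest located minimum. The climb comes out as a 37.4 kcal/mol barrier in electronic energy above the reactant at its lowest located minimum at ωB97M-V/def2-TZVP//B3LYP-D3(BJ)/def2-SVP in the gas phase. The step ends at a reaction energy of -5.0 kcal/mol in electronic energy between the separate, relaxed molecules of the two sides at ωB97M-V/def2-TZVP//B3LYP-D3(BJ)/def2-SVP in the gas phase.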